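What happens at the reacting atoms when this sulfine meets methyl acrylate, and how high is the barrier of that step?

Start with the groups on the reacting atoms, which can be read straight off the reaction as drawn: `CC/[C:3](C)=[S+:4]/[O-:6].COC(=O)[CH:7]=[CH2:1]>>CC[C@@:3]1(C)[S:4][O:6][C@H:7](C(=O)OC)[CH2:1]1`. As drawn, from left to right, this step is a 1,3-dipolar cycloaddition of a sulfine (a thiocarbonyl oxide) to an alkene. In the sulfine, `CC/[C:3](C)=[S+:4]/[O-:6]`, C3 carries a methyl group and an ethyl group and is drawn with a double bond to S4. S4 bears a formal positive charge and is joined to O6, which bears a formal negative charge. So the three atoms C3, S4 and O6 form a chain, with S4 in the middle and C3 and O6 at its ends. In the alkene, `COC(=O)[CH:7]=[CH2:1]`, a double bond joins C7 and C1. C7 carries one hydrogen and the methyl ester group, while C1 is a methylene end with two hydrogens.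

Now take the two ends of the chain to the two alkene carbons. C3 meets the methylene end, and the new bond C3-C1 forms. O6 meets the carbon with the ester group, and the new bond O6-C7 forms. C3-S4 drops to a single bond, and C1-C7 drops to a single bond. S4 and O6 stay joined, by a bond drawn single on both sides, and the formal charges are gone.

What is new in the product, `CC[C@@:3]1(C)[S:4][O:6][C@H:7](C(=O)OC)[CH2:1]1`, is a five-membered ring of C3, S4, O6, C7 and C1. C3 now bears the methyl group, the ethyl group, S4 and C1, and C7 bears its hydrogen, the ester group, O6 and C1; both are drawn as stereocentres.

Both barriers are electronic energies in the gas phase, counted from the separated molecules, on geometries from B3LYP-D3(BJ)/def2-SVP. The transition state computed for this step is the exo one. This step's barrier is 9.7 kcal/mol at B3LYP-D3(BJ)/def2-SVP and 18.9 kcal/mol at B3LYP-D3(BJ)/def2-TZVP: it moves by +9.2 kcal/mol. Among the 423 steps of its class computed alike the median move is +9.3 kcal/mol; between +7.8 kcal/mol and +11.0 kcal/mol lie eight of ten: this step lies inside that span. In eight of ten or more of these steps the class's median, added to the barrier at B3LYP-D3(BJ)/def2-SVP, gave the barrier at B3LYP-D3(BJ)/def2-TZVP to within 1.7 kcal/mol: on a next step of the class computed alike allow for that much. For this step the sum is 19.0 kcal/mol and the barrier at B3LYP-D3(BJ)/def2-TZVP 18.9 kcal/mol: 0.1 kcal/mol apart, within the allowance.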